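`O=[c:9]1[o:3][c:7](-c2cccc(C3OCCO3)c2)[n:1][s:5]1`

Let us look at the ring on the board. It has five members: C9, O3, C7, N1 and S5. C9 carries a carbonyl oxygen outside the ring and sits between O3 and S5. C7 sits between O3 and N1 and carries an aryl ring, and that aryl ring bears a dioxolane acetal meta to C7. N1 is joined to S5, so nitrogen and sulfur are neighbours in the ring. We write the step out in full: `O=[c:9]1[o:3][c:7](-c2cccc(C3OCCO3)c2)[n:1][s:5]1>>O=[C:9]=[O:3].c1cc(C2OCCO2)cc([C:7]#[N+:1][S-:5])c1`.

As drawn, from left to right, this step is a loss of carbon dioxide from a 1,3,4-oxathiazol-2-one to a nitrile sulfide.

Reading the two sides against each other, we see that C7-O3 breaks and S5-C9 breaks. C9 leaves with O3 and its carbonyl oxygen. C7, N1 and S5 remain as a chain with positive nitrogen and negative sulfur, and C7 and N1 are drawn with a triple bond.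

What would one say from these structures alone? Working from the drawings, the forecaster reasoned that carbon dioxide is very stable and that the other fragment is an unstable dipole. The forecaster concluded that the electronic reaction energy should lie uphill. The forecaster pictured a pericyclic transition state with charge separation close to that of the product. The aryl group on C7 should spread the dipole and should take a small amount off the barrier. The meta acetal should have almost no effect on either quantity.

Now we need a convention for every energy on the board. Energies are given in electronic energy at ωB97M-V/def2-TZVP//B3LYP-D3(BJ)/def2-SVP in the gas phase, unless something else is named, and a barrier is counted from the reactant at its lowest located minimum. For the climb to the saddle point we write a barrier of 41.2 kcal/mol in electronic energy above the reactant at its lowest located minimum at ωB97M-V/def2-TZVP//B3LYP-D3(BJ)/def2-SVP in the gas phase. The blind forecast of 32.0 kcal/mol for the barrier in electronic energy above the reactant at its lowest located minimum at ωB97M-V/def2-TZVP//B3LYP-D3(BJ)/def2-SVP in the gas phase lies 9.2 kcal/mol under the calculated value.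

We now walk through the kinds of energy one at a time. Zero-point energy brings us to a barrier of 39.1 kcal/mol in electronic energy with zero-point energy above the reactant at its lowest located minimum at ωB97M-V/def2-TZVP//B3LYP-D3(BJ)/def2-SVP in the gas phase. Enthalpy gives us a barrier of 39.6 kcal/mol in enthalpy above the reactant at its lowest located minimum at ωB97M-V/def2-TZVP//B3LYP-D3(BJ)/def2-SVP in the gas phase. With the harmonic treatment we have a barrier of 38.2 kcal/mol in free energy (harmonic, 1 atm) above the reactant at its lowest located minimum at ωB97M-V/def2-TZVP//B3LYP-D3(BJ)/def2-SVP in the gas phase. Going from electronic energy to free energy (harmonic, 1 atm) at B3LYP-D3(BJ)/def2-SVP in the gas phase lowers the barrier, counted from the reactant at its lowest located minimum, by 3.0 kcal/mol. Treating the low modes after Grimme, we have a barrier of 38.4 kcal/mol in free energy (low modes after Grimme, 1 atm) above the reactant at its lowest located minimum at ωB97M-V/def2-TZVP//B3LYP-D3(BJ)/def2-SVP in the gas phase.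

The standard state of a free energy is the reference at which each species is taken to stand, for dissolved species a fixed molarity and for gases a fixed pressure. With the harmonic treatment and the molar reference we have a barrier of 38.2 kcal/mol in free energy (harmonic, 1 M) above the reactant at its lowest located minimum at ωB97M-V/def2-TZVP//B3LYP-D3(BJ)/def2-SVP in the gas phase. Low modes after Grimme at that reference give a barrier of 38.4 kcal/mol in free energy (low modes after Grimme, 1 M) above the reactant at its lowest located minimum at ωB97M-V/def2-TZVP//B3LYP-D3(BJ)/def2-SVP in the gas phase.

The path itself has a starting point of its own, and the count from there comes to a barrier of 41.2 kcal/mol in electronic energy above the minimum at the reactant end of the path at ωB97M-V/def2-TZVP//B3LYP-D3(BJ)/def2-SVP in the gas phase.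

Where does the step lead? We note a reaction energy of 8.4 kcal/mol in electronic energy between the minima at the two ends of the path at B3LYP-D3(BJ)/def2-SVP in the gas phase. We also write down a reaction energy of 17.2 kcal/mol in electronic energy between the minima at the two ends of the path at ωB97M-V/def2-TZVP//B3LYP-D3(BJ)/def2-SVP in the gas phase. The calculation adds a reaction energy of 21.7 kcal/mol in electronic energy between the separate, relaxed molecules of the two sides at ωB97M-V/def2-TZVP//B3LYP-D3(BJ)/def2-SVP in the gas phase. The blind forecast of 7.0 kcal/mol for the reaction energy in electronic energy between the separate, relaxed molecules of the two sides at ωB97M-V/def2-TZVP//B3LYP-D3(BJ)/def2-SVP in the gas phase lies 14.7 kcal/mol under the calculated value.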